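Which atoms make up the ring at the saddle point of this step, `C=[C:4]=[N:3]C.[H]/N=[C:1](/C)[O:8]C>>[H]/N=[C:1](/C)[N:3](C)[C:4](=C)[O:8]C`? Reading the labels, the reacting atoms C1, N3, C4 and O8 form a ring of four atoms there.

What does the drawing itself show? On the left, C1 carries a methyl group, the nitrogen with its hydrogen, and O8 with its methyl group, while C4 is the middle carbon between the methylene end and N3. On the right, C1 is bonded to N3 and C4 to O8. So C1-N3 and O8-C4 are the new bonds, C1-O8 is lost, and N3-C4 drops to a single bond.

A drawing gives no energy, and a barrier needs a level, so where do the structures come from? The saddle point and the minima on both sides were optimised at B3LYP-D3(BJ)/def2-SVP in the gas phase, and every other level here is a single point on those geometries. Three things have to be known. How high is the barrier at the level of the geometry? What do the other levels give? By how much does each differ from the geometry's own level?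

Barriers are counted from the separated molecules; unless something else is named they are given in electronic energy, in the gas phase, at B3LYP-D3(BJ)/def2-SVP. For this step the calculation gives a 43.4 kcal/mol barrier in electronic energy above the separated molecules at B3LYP-D3(BJ)/def2-SVP in the gas phase.

What does the first single point give, the one that leaves out the dispersion term? It yields a 51.1 kcal/mol barrier in electronic energy above the separated molecules at B3LYP/def2-SVP//B3LYP-D3(BJ)/def2-SVP in the gas phase. The next single point brings a different functional and a different basis set. There the step carries a 48.3 kcal/mol barrier in electronic energy above the separated molecules at M06-2X/def2-TZVP//B3LYP-D3(BJ)/def2-SVP in the gas phase. The remaining level keeps that basis set with another functional. Here the calculation has a 46.9 kcal/mol barrier in electronic energy above the separated molecules at ωB97M-V/def2-TZVP//B3LYP-D3(BJ)/def2-SVP in the gas phase.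

How large is each difference, taken in the same order? What does the dispersion term contribute? At B3LYP-D3(BJ)/def2-SVP, in electronic energy, the D3(BJ) dispersion term lowers the barrier, counted from the separated molecules, by 7.7 kcal/mol. For the next level, going from B3LYP-D3(BJ)/def2-SVP to M06-2X/def2-TZVP//B3LYP-D3(BJ)/def2-SVP, in electronic energy in the gas phase, raises the barrier, counted from the separated molecules, by 4.9 kcal/mol. And for the remaining level, going from B3LYP-D3(BJ)/def2-SVP to ωB97M-V/def2-TZVP//B3LYP-D3(BJ)/def2-SVP, in electronic energy in the gas phase, raises the barrier, counted from the separated molecules, by 3.5 kcal/mol.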